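`O=C1CC[N+:7](=[CH2:3])[N-:1]1.CC[C:6]#[C:5]C>>CC[C:6]1=[C:5](C)[CH2:3][N:7]2CCC(=O)[N:1]21`

`O=C1CC[N+:7](=[CH2:3])[N-:1]1.CO[C:6]#[C:5]C>>CO[C:6]1=[C:5](C)[CH2:3][N:7]2CCC(=O)[N:1]21`

Each of the two reactions drawn here, read from left to right, is a 1,3-dipolar cycloaddition of an azomethine imine to an alkyne.

The ethyl member and the methoxy member start from one and the same azomethine imine: a five-membered ring of a carbonyl carbon, two methylene groups and two adjacent nitrogens, with an exocyclic methylene on one of those nitrogens. N7 carries the formal positive charge and the double bond to the methylene carbon C3, while N1, bonded to the carbonyl carbon, carries the formal negative charge. The partner in each reaction is an internal alkyne with a methyl group on C5. In both reactions two bonds form, C3-C5 and N1-C6. C3-N7 drops to a single bond, the C5-C6 triple bond becomes a double bond, and no bond breaks outright. The one group that is changed sits directly on C6, an atom that gains a bond: the ethyl member has an ethyl group there, bound through carbon, and the methoxy member has a methoxy group, bound through oxygen. Each product is a neutral bicycle of two five-membered rings that share a nitrogen-nitrogen bond. The new ring holds a carbon-carbon double bond, and the methyl group and the varied group stand on its two alkene carbons.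

No structure is optimised anew for the other kind of energy: geometries and harmonic frequencies are those of B3LYP-D3(BJ)/def2-SVP; a gap is called only where it is larger than 1.0 kcal/mol; the zero of both barriers is the separated molecules; every barrier below is computed at B3LYP-D3(BJ)/def2-SVP in the gas phase; to get the zero-point-corrected energy, the harmonic vibrations' zero-point energy is added to the electronic energy. In electronic energy the barrier is 6.7 kcal/mol for the ethyl member and 2.5 kcal/mol for the methoxy member, a gap of 4.2 kcal/mol with the methoxy member as the lower. The barriers in the zero-point-corrected energy are 8.0 kcal/mol for the ethyl member and 3.9 kcal/mol for the methoxy member, a gap of 4.1 kcal/mol with the methoxy member as the lower. The change from electronic energy to the zero-point-corrected energy moves the ethyl member's barrier by +1.3 kcal/mol and the methoxy member's by +1.4 kcal/mol; taken as the methoxy member's barrier less the ethyl member's, the gap is -4.2 kcal/mol in electronic energy and -4.1 kcal/mol in the zero-point-corrected energy, a move of 0.1 kcal/mol. For the 99 pairs counted in this class, which 121 reactions make up, a single barrier moves by a median of 1.0 kcal/mol, the gap of a pair by a median of 0.2 kcal/mol, signs left aside; eight of ten gaps stay within 0.3 kcal/mol; where the gap is called in electronic energy, in 71 pairs, the order holds in the zero-point-corrected energy in 70, turns in none and is too close to call in 1; this pair is one of those counted. With a further pair of the class in view, the estimate of the gap in the zero-point-corrected energy is the gap in electronic energy, to within 0.3 kcal/mol in eight cases of ten; a barrier by itself moves by 1.0 kcal/mol in the median, at least twice as far as a gap (0.2 kcal/mol); these numbers leave aside how near the harmonic treatment comes to the truth. This pair's own move of the gap, 0.1 kcal/mol, lies within the 0.3 kcal/mol that covers eight cases of ten; the methoxy member has the lower barrier in electronic energy and in the zero-point-corrected energy alike: the order holds.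

How often such an estimate holds was counted on some computed cases of the class; for further cases it may hold less often.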